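Start with what you can read off the drawing, the groups on and next to the reacting atoms: `N#CCC/[C:1]([CH2:6]CC#N)=[O+:7]/[O-:9]>>N#CCC/[C:1](=[CH:6]/CC#N)[O:7][OH:9]`. The step drawn here, read from left to right, is a 1,4-shift of a hydrogen from the syn alkyl group of a carbonyl oxide to its end oxygen. What does C1 carry in the reactant? You see a double bond from C1 to O7, and O7 bears the formal positive charge. O7 is bonded in turn to the end oxygen, O9, which bears the formal negative charge. Beside O7, C1 holds two carbon arms, and both are cyanoethyl groups as drawn. Now look at the arm on the reacting side. Its carbon next to C1 is C6, a methylene carbon that bears H6, a second hydrogen and a cyanomethyl group. Which bonds must change? Take the hydrogen first: the H6-C6 bond breaks and the H6-O9 bond forms. Then take the heavy atoms: C6-C1 rises to a double bond and C1-O7 drops to a single bond. What is new in the product? C1 now bears a hydroperoxide group, with the former H6 on O9. C6 now bears one hydrogen beside its cyanomethyl group, and both oxygens are formally neutral. In this class one molecule passes through the saddle point; its barriers here are measured from the reactant at its lowest located minimum, at B3LYP-D3(BJ)/def2-SVP, on that level's own geometries and harmonic frequencies, the gas ideal at 1 atm, 298.15 K. From electronic to Gibbs free energy a barrier adds three changes: zero-point energy, thermal enthalpy, and entropy times minus the temperature. This step's barrier: 18.8 kcal/mol in electronic energy, 16.0 kcal/mol in free energy; the correction is -2.8 kcal/mol. The class is counted over 52 steps: their median correction is -2.5 kcal/mol, and four in five of them fall between -3.5 kcal/mol and -2.1 kcal/mol; the step told here lies inside that range. With 2.5 kcal/mol taken off, the electronic barrier met the barrier in free energy within 1.0 kcal/mol in at least four of five counted steps; the same serves for a further step of the class. Here: 16.3 kcal/mol with the median correction, 16.0 kcal/mol by the calculation: 0.3 kcal/mol apart, inside the margin.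

How often such an estimate holds was counted on some computed cases of the class; for further cases it may hold less often.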